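In `O=c1o[cH:1][c:6](-c2ccccc2)[cH:7][cH:5]1` the ring oxygen sits on C1, a phenyl group sits on C6, C7 carries one hydrogen, and C5 stands next to the carbonyl carbon. In `OC[C:3]#[CH:8]` the hydroxymethyl group sits on C3, and C8 is the terminal carbon of the triple bond, with one hydrogen.

The step as drawn is `O=c1o[cH:1][c:6](-c2ccccc2)[cH:7][cH:5]1.OC[C:3]#[CH:8]>>O=C1O[C@@H:1]2[C:6](c3ccccc3)=[CH:7][C@H:5]1[C:3](CO)=[CH:8]2`.

The step drawn here, read from left to right, is a Diels-Alder reaction of a 2-pyrone with an alkyne.

Two bonds form, C5-C3 and C1-C8. The ring oxygen and the carbonyl group stay on in the drawn product `O=C1O[C@H]2C=C(CO)[C@@H]1C=C2c1ccccc1`.

From these structures the forecaster reasoned that the ring carbonyl group would draw density out of the carbon chain C1, C6, C7, C5. C1 would then be the most electrophilic end of that chain, and C8 would be the more nucleophilic end of the alkyne. The forecaster expected C1-C8 to change before C5-C3, since the hydroxymethyl group on C3 and the phenyl group on C6 should slow the C5-C3 bond. An unactivated alkyne should be a poor partner, and the pyrone ring would have to give up its stabilization. The forecaster concluded that both costs would weigh on the barrier. The forecaster assumed a central transition state. The path should run in a single stage through one transition state, with no intermediate.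

Energies and bond orders come next. What follows is electronic energy at B3LYP-D3(BJ)/def2-SVP in the gas phase wherever nothing else is named, with each barrier counted from the complex of the two partners. The bond orders are of Wiberg's kind, in the IAO basis.

Where on the path does the transition state lie? The transition state lies at 37% of the stretch of the path in which the bonds change. For C5-C3 and C1-C8, at 37% of the stretch of the path in which the bonds change the electronic energy at B3LYP-D3(BJ)/def2-SVP in the gas phase is 22.0 kcal/mol above the complex of the two partners, with C5-C3 at 2.39 Å (bond order 0.25), C1-C8 at 2.09 Å (0.40). As for the position of this saddle point, the blind forecast that the transition state would be central does not hold: the two forming bonds have made 33% of their change in bond order at the transition state, on average: by that measure (under 40% early, over 60% late) it is early; where it lies on the way, in per cent of the stretch, is another measure.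

How high is the barrier? The calculation gives a barrier of 24.6 kcal/mol in electronic energy above the complex of the two partners at ωB97M-V/def2-TZVP//B3LYP-D3(BJ)/def2-SVP in the gas phase. Beside it stands a barrier of 22.0 kcal/mol in electronic energy above the complex of the two partners at B3LYP-D3(BJ)/def2-SVP in the gas phase. The blind forecast of 27.0 kcal/mol for the barrier in electronic energy above the complex of the two partners at B3LYP-D3(BJ)/def2-SVP in the gas phase lies 5.0 kcal/mol over the calculated value.

Do the two forming bonds change together or one after the other? C1-C8 is half changed at 43% of the stretch of the path in which the bonds change, and C5-C3 is half changed at 56% of that stretch. The blind forecast that C1-C8 would change before C5-C3 along the path has the numbers leaning its way: they put C1-C8 ahead, though not by enough on every measure for a firm call.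

How many stages does the path have? The forecast that the path would run in one stage holds: the path has a single stage.

Then, for C5-C3 and C1-C8, at 96% of the stretch of the path in which the bonds change the electronic energy at B3LYP-D3(BJ)/def2-SVP in the gas phase is 19.1 kcal/mol below the complex of the two partners, with C5-C3 at 1.69 Å (bond order 0.87), C1-C8 at 1.56 Å (0.96).

The point at 96% of that stretch is not the path's end: its energy stands 16.2 kcal/mol above the minimum at the product end of the path. The step has a reaction energy of -35.3 kcal/mol in electronic energy between the minima at the two ends of the path at B3LYP-D3(BJ)/def2-SVP in the gas phase.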